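What do the drawn structures say before any energy is asked for? In `C=CC[N+:1](=[CH2:6])[O-:5]` the carbon C6 is a bare methylene end, doubly bonded to N1; N1 carries an allyl group and the formally negative O5. In `FC(F)(F)C(F)(F)[CH:9]=[CH2:3]` the alkene carbon C3 is also a methylene end, while C9 bears the pentafluoroethyl group. The product `C=CC[N:1]1[CH2:6][CH2:3][C@H:9](C(F)(F)C(F)(F)F)[O:5]1` is a ring of five atoms. To reach it, C6-C3 forms and O5-C9 forms, C6-N1 drops to a single bond, and C3-C9 drops to a single bond. The fluorinated group ends up on the carbon next to the ring oxygen. The path treated is the exo one, and at its saddle point the reacting atoms form a ring of five.

How high should the climb be? The forecaster reasoned that the unsubstituted nitrone carbon is easy to approach. It reasoned that the fluorinated group pulls electrons from the alkene and should speed the addition, while the size of that group at C9 and the twisting of its chain would cost something back. For the reaction energy, the forecaster argued that two pi systems are traded for two new sigma bonds in an easy ring, so the step should release much energy. It thought that the weak nitrogen-oxygen bond of the product would not undo this.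

A number needs its convention before it means anything: the level is ωB97M-V/def2-TZVP//B3LYP-D3(BJ)/def2-SVP in the gas phase and the energies are given in electronic energy, unless something else is named; a barrier is counted from the separated molecules. On those terms the calculation finds a barrier of 9.9 kcal/mol in electronic energy above the separated molecules at ωB97M-V/def2-TZVP//B3LYP-D3(BJ)/def2-SVP in the gas phase. On the height of the saddle point, the blind forecast of 13.0 kcal/mol for the barrier in electronic energy above the separated molecules at ωB97M-V/def2-TZVP//B3LYP-D3(BJ)/def2-SVP in the gas phase lies 3.1 kcal/mol over the calculated value. The other side of the profile comes out as a -36.3 kcal/mol reaction energy in electronic energy between the separate, relaxed molecules of the two sides at ωB97M-V/def2-TZVP//B3LYP-D3(BJ)/def2-SVP in the gas phase. The blind forecast of -31.0 kcal/mol for the reaction energy in electronic energy between the separate, relaxed molecules of the two sides at ωB97M-V/def2-TZVP//B3LYP-D3(BJ)/def2-SVP in the gas phase lies 5.3 kcal/mol over the calculated value.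

Is that barrier the only one that can be quoted for this saddle point? What has to be known next is what the vibrations add. As a start, going from electronic energy to electronic energy with zero-point energy at B3LYP-D3(BJ)/def2-SVP in the gas phase raises the barrier, counted from the separated molecules, by 1.5 kcal/mol. With thermal terms included, going from electronic energy to enthalpy at B3LYP-D3(BJ)/def2-SVP in the gas phase moves the barrier, counted from the separated molecules, by 0.9 kcal/mol, which counts as about the same.

The free energy of activation is the free energy of the saddle point minus that of the starting molecules, with thermal and entropic terms counted on both sides at a stated temperature and standard state. For this step, going from electronic energy to free energy (harmonic, 1 atm) at B3LYP-D3(BJ)/def2-SVP in the gas phase raises the barrier, counted from the separated molecules, by 14.5 kcal/mol. The optimised structures then yield a barrier of 24.3 kcal/mol in free energy (harmonic, 1 atm) above the separated molecules at ωB97M-V/def2-TZVP//B3LYP-D3(BJ)/def2-SVP in the gas phase. Which standard state is meant also has to be asked, and the other choice leads to a barrier of 22.5 kcal/mol in free energy (harmonic, 1 M) above the separated molecules at ωB97M-V/def2-TZVP//B3LYP-D3(BJ)/def2-SVP in the gas phase. How are the softest vibrations handled? With the alternative treatment the same saddle point has a barrier of 25.3 kcal/mol in free energy (low modes after Grimme, 1 atm) above the separated molecules at ωB97M-V/def2-TZVP//B3LYP-D3(BJ)/def2-SVP in the gas phase.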